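`C=[CH:1]O.O=[C:6]=[N:8]O`

Notes to self on a four-ring addition. On seeing the structures the forecaster thought of a four-centre hydrogen-transfer addition, and it reasoned that squeezing a migrating hydrogen and two approaching heavy atoms into so small a ring should make the barrier intrinsically high. The forecaster argued, mistakenly, that the hydroxyl group on C1 would make that carbon a reasonable nucleophile toward C6; in an enol the hydroxyl group makes the far carbon of the double bond the nucleophilic one. It reasoned that the hydroxyl group on N8 would make the nitrogen a poorer acceptor for the hydrogen, and it thought that the supposed polarity match overall should take something off the barrier. The forecaster judged that the step would be moderately exothermic, and it inferred that the transition state should be neither early nor late. On the geometry it expected a partly made carbon-carbon contact and a hydrogen sitting roughly between C1 and N8.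

What the drawings alone say. The reactants are `C=CO` and `O=C=NO`, and the product is one molecule, `C=C(O)C(=O)NO`. With labels the step is `C=[CH:1]O.O=[C:6]=[N:8]O>>C=[C:1](O)[C:6](=O)[NH:8]O`. C1 is the enol carbon that carries the hydroxyl group and H1. C6 is the middle carbon of the second reactant, double-bonded to an oxygen and to N8, and N8 carries its own hydroxyl group. Between reactant and product, C6-C1 forms, N8-H1 forms and C1-H1 breaks. N8-C6 drops to a single bond. The carbon-carbon double bond of the enol is drawn unchanged on both sides. The reacting atoms C1, H1, N8 and C6 make a ring of four at the saddle point.

Geometry next. The calculation gives 1.82 Å for C6-C1 and 1.41 Å for N8-H1 and 1.28 Å for C1-H1 at the transition state.

For the bookkeeping of bonding, charges are IAO charges and bond orders are Wiberg bond orders in the IAO basis, at B3LYP-D3(BJ)/def2-SVP on the data set's geometries. The calculation gives a bond order of 0.50 for C6-C1 at the transition state, a bond order of 0.33 for N8-H1 and a bond order of 0.47 for C1-H1. For the cumulene bond it gives a bond order of 1.45 for N8-C6. On how far each bond has come: C6-C1 has made 55% of its change in bond order, and N8-H1 has made 37% of its change in bond order. For the bond to be given up, C1-H1 has made 50% of its change in bond order. As an average, the three forming and breaking bonds have made 47% of their change in bond order on average, and the calculation gives a synchronicity of 0.90 at the transition state. The charges around the ring come out as 0.04 e on C1 at the transition state, 0.25 e on H1 and -0.25 e on N8. The remaining ring atom carries 0.44 e on C6.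

Now the energies, and the convention for them: the level is B3LYP-D3/TZVP in the gas phase and the energies are given in electronic energy, unless something else is named; a barrier is counted from the separate reactants, each as the data set optimised it on its own. The energies are the RGD1 data set's own, at B3LYP-D3/TZVP; the set assigned the saddle point to this reaction with a trained classifier and reports no path followed from it at a DFT level; bond orders and charges are ours, at B3LYP-D3(BJ)/def2-SVP on the data set's geometries. The calculation gives a barrier of 45.8 kcal/mol in electronic energy at B3LYP-D3/TZVP in the gas phase (above the separate reactants, each as the data set optimised it on its own). For the balance of the two sides it gives a reaction energy of -30.0 kcal/mol in electronic energy at B3LYP-D3/TZVP in the gas phase (between the molecules of the two sides, each as the data set optimised it on its own). For the way back it gives a 75.8 kcal/mol reverse barrier in electronic energy at B3LYP-D3/TZVP in the gas phase (above the product as the data set optimised it on its own).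

Verdicts, item by item. On the height: the blind forecast of 37.0 kcal/mol for the barrier in electronic energy at B3LYP-D3/TZVP in the gas phase (above the separate reactants, each as the data set optimised it on its own) came out 8.8 kcal/mol too low. On the carbon-carbon contact: the blind forecast of 2.00 Å for C6-C1 at the transition state came out 0.18 Å too long. On the nitrogen-hydrogen contact: the forecast of 1.35 Å for N8-H1 came out 0.06 Å too short, which counts as a hit. On the look of the saddle point: the blind forecast that the transition state would be central holds: this is a central transition state.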